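`CC(=O)/[CH:6]=[N+:1](/C)[O-:9].COC[C:3]#[CH:8]`

Notes to self on the bookkeeping of this cycloaddition. C6-C3 forms and O9-C8 forms; those are the two new bonds. In the drawing, C6-N1 drops to a single bond, and C3-C8 goes from triple to double. The whole step with its labels is `CC(=O)/[CH:6]=[N+:1](/C)[O-:9].COC[C:3]#[CH:8]>>COC[C:3]1=[CH:8][O:9][N:1](C)[C@H:6]1C(C)=O`.

Who brings what: `CC(=O)/[CH:6]=[N+:1](/C)[O-:9]` carries C6, N1 and O9 in a row, with the acetyl group on C6, a methyl group on N1, a formal positive charge on N1 and a formal negative charge on O9. The alkyne `COC[C:3]#[CH:8]` carries C3, which bears the methoxymethyl group, and C8, which is the end with a hydrogen. In the product `COC[C:3]1=[CH:8][O:9][N:1](C)[C@H:6]1C(C)=O` the acetyl-bearing C6 is joined to the substituted C3, O9 is joined to C8, and both formal charges are gone. At the saddle point the reacting atoms form a ring of five atoms, and the acetyl carbonyl group is noted as s-trans to the reacting C6-N1 double bond.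

The saddle point and the minima on both sides were optimised at B3LYP-D3(BJ)/def2-SVP, in the gas phase. Every other level is a single point on those same structures. Questions to keep open while reading on: how high is the barrier at the level of the geometries? What does each of the other levels do to that number? And how much energy is released in the reaction at each of them?

Convention for everything below: energies are given in electronic energy at B3LYP-D3(BJ)/def2-SVP in the gas phase, unless something else is named, and a barrier is counted from the separated molecules.

Shifts come ahead of the absolute values. I take the levels by name, and within one name by basis set. Going from B3LYP-D3(BJ)/def2-SVP to M06-2X/def2-TZVP//B3LYP-D3(BJ)/def2-SVP, in electronic energy in the gas phase, raises the barrier, counted from the separated molecules, by 5.5 kcal/mol. With the basis set of the geometries kept, going from B3LYP-D3(BJ)/def2-SVP to PBE0-D3(BJ)/def2-SVP//B3LYP-D3(BJ)/def2-SVP, in electronic energy in the gas phase, lowers the barrier, counted from the separated molecules, by 1.5 kcal/mol. With the other basis set, going from B3LYP-D3(BJ)/def2-SVP to PBE0-D3(BJ)/def2-TZVP//B3LYP-D3(BJ)/def2-SVP, in electronic energy in the gas phase, raises the barrier, counted from the separated molecules, by 2.7 kcal/mol. Next in line, going from B3LYP-D3(BJ)/def2-SVP to ωB97M-V/def2-TZVP//B3LYP-D3(BJ)/def2-SVP, in electronic energy in the gas phase, raises the barrier, counted from the separated molecules, by 4.2 kcal/mol. For the remaining level, going from B3LYP-D3(BJ)/def2-SVP to ωB97X-D/def2-SVP//B3LYP-D3(BJ)/def2-SVP, in electronic energy in the gas phase, raises the barrier, counted from the separated molecules, by 2.4 kcal/mol.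

Now the barriers themselves, same order of levels. As the starting value the calculation finds a barrier of 6.6 kcal/mol in electronic energy above the separated molecules at B3LYP-D3(BJ)/def2-SVP in the gas phase. The single points then give a barrier of 12.1 kcal/mol in electronic energy above the separated molecules at M06-2X/def2-TZVP//B3LYP-D3(BJ)/def2-SVP in the gas phase. After that come a barrier of 5.2 kcal/mol in electronic energy above the separated molecules at PBE0-D3(BJ)/def2-SVP//B3LYP-D3(BJ)/def2-SVP in the gas phase and a barrier of 9.3 kcal/mol in electronic energy above the separated molecules at PBE0-D3(BJ)/def2-TZVP//B3LYP-D3(BJ)/def2-SVP in the gas phase. The remaining two entries are a barrier of 10.8 kcal/mol in electronic energy above the separated molecules at ωB97M-V/def2-TZVP//B3LYP-D3(BJ)/def2-SVP in the gas phase and a barrier of 9.0 kcal/mol in electronic energy above the separated molecules at ωB97X-D/def2-SVP//B3LYP-D3(BJ)/def2-SVP in the gas phase.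

Reaction energies get a paragraph of their own, again in that order. The optimised minima yield a reaction energy of -49.7 kcal/mol in electronic energy between the separate, relaxed molecules of the two sides at B3LYP-D3(BJ)/def2-SVP in the gas phase. The next computed value is a reaction energy of -47.3 kcal/mol in electronic energy between the separate, relaxed molecules of the two sides at M06-2X/def2-TZVP//B3LYP-D3(BJ)/def2-SVP in the gas phase. Then there are a reaction energy of -56.9 kcal/mol in electronic energy between the separate, relaxed molecules of the two sides at PBE0-D3(BJ)/def2-SVP//B3LYP-D3(BJ)/def2-SVP in the gas phase and a reaction energy of -50.5 kcal/mol in electronic energy between the separate, relaxed molecules of the two sides at PBE0-D3(BJ)/def2-TZVP//B3LYP-D3(BJ)/def2-SVP in the gas phase. To close the set, I note a reaction energy of -50.6 kcal/mol in electronic energy between the separate, relaxed molecules of the two sides at ωB97M-V/def2-TZVP//B3LYP-D3(BJ)/def2-SVP in the gas phase and a reaction energy of -55.4 kcal/mol in electronic energy between the separate, relaxed molecules of the two sides at ωB97X-D/def2-SVP//B3LYP-D3(BJ)/def2-SVP in the gas phase.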